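`C/[N:7]=[CH:2]/[C:9](C(F)F)=[CH:6]\[O:5][C:8](C)=O>>C[N:7](/[CH:2]=[C:9](/C(F)F)[CH:6]=[O:5])[C:8](C)=O`

`C/[N:7]=[CH:2]/[C:9]([N+](=O)[O-])=[CH:6]\[O:5][C:8](C)=O>>C[N:7](/[CH:2]=[C:9](/[N+](=O)[O-])[CH:6]=[O:5])[C:8](C)=O`

Read from left to right, both reactions drawn here are of one class: each is a 1,5-shift of an acyl group from oxygen to nitrogen.

The difluoromethyl member and the nitro member differ in a single group, the substituent on C9: the difluoromethyl member carries a difluoromethyl group there, the nitro member a nitro group. The rest of the drawing is shared. Each reactant holds an open chain of five atoms: N7, C2, C9, C6 and O5. N7 bears a methyl group and is doubly bonded to C2, forming an imine. C2 is singly bonded to C9, C9 is doubly bonded to C6, and C6 is singly bonded to O5. O5 carries an acetyl group through its carbonyl carbon, C8, giving an enol acetate. In both reactions the N7-C8 bond forms and the O5-C8 bond breaks. Along the chain, N7-C2 drops to a single bond, C2-C9 rises to a double bond, C9-C6 drops to a single bond and C6-O5 rises to a double bond. The varied group stands on C9, the middle atom of the chain. C9 neither gains nor loses a bond to any atom, while both of its chain bonds change order. Each product is an amide in which N7 bears the methyl group, the acetyl group and C2, and C6 with O5 is an aldehyde group on C9.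

At 1.0 kcal/mol or less a gap counts as too close to call; both kinds of energy rest on the geometries computed at B3LYP-D3(BJ)/def2-SVP, and the harmonic frequencies are computed there too; every barrier below is computed at B3LYP-D3(BJ)/def2-SVP in the gas phase; either member's barrier starts from the reactant at its lowest located minimum; to get the zero-point-corrected energy, the harmonic vibrations' zero-point energy is added to the electronic energy.

In electronic energy, the difluoromethyl member has a barrier of 12.1 kcal/mol and the nitro member one of 5.0 kcal/mol, a gap of 7.1 kcal/mol with the nitro member as the lower.

In the zero-point-corrected energy the calculation gives 11.8 kcal/mol for the difluoromethyl member and 4.9 kcal/mol for the nitro member; the gap is 6.9 kcal/mol, and the lower barrier is the nitro member's.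

Going from electronic energy to the zero-point-corrected energy, the barrier of the difluoromethyl member moves by -0.3 kcal/mol, that of the nitro member by -0.1 kcal/mol; the gap, the nitro member's barrier less the difluoromethyl member's, goes from -7.1 kcal/mol to -6.9 kcal/mol: a move of 0.2 kcal/mol.

For the 171 pairs counted in this class, which 150 reactions make up, the same change of the kind of energy moves a barrier by 0.2 kcal/mol in the median and a pair's gap by 0.1 kcal/mol, sizes without sign; eight of ten gaps move by 0.3 kcal/mol or less; where the gap is called in electronic energy, in 104 pairs, the order holds in the zero-point-corrected energy in 100, turns in none and is too close to call in 4; this pair is one of those counted.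

Turning to a further pair of the class, the gap in the zero-point-corrected energy is estimated as the gap in electronic energy, plus or minus 0.3 kcal/mol in eight cases of ten; against a gap's 0.1 kcal/mol, a barrier's own median move is 0.2 kcal/mol: twice as much or more; none of these numbers says how accurate the harmonic treatment is.

The gap of this pair moves by 0.2 kcal/mol, which lies within the 0.3 kcal/mol that covers eight cases of ten; the nitro member has the lower barrier in electronic energy and in the zero-point-corrected energy alike: the order holds.

How often such an estimate holds was counted on some computed cases of the class; for further cases it may hold less often.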